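`[H]/N=[C:8]([O:6]N)/[CH:3]=[CH:1]\C`

Let us start with the ring in which the bonds change: at the saddle point the reacting atoms O6, C8, C3 and C1 form a ring of four atoms. We draw the reactant, `[H]/N=[C:8]([O:6]N)/[CH:3]=[CH:1]\C`, on the left of the board. O6 carries an amino group and is bonded to C8, the carbon of the imine. C8 is joined to C3, and C3 is double-bonded to C1, which bears the methyl group. On the right goes the product, `C[CH:1]([O:6]N)[CH:3]=[C:8]=N`. There O6, still with its amino group, is attached to C1. So C1-O6 forms and C8-O6 breaks. C3-C1 drops to a single bond, and C8-C3 rises to a double bond, which leaves C8 doubly bonded on both sides, to C3 and to nitrogen. The oxygen migrates from one end of the three-carbon chain to the other, all in the same step.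

What we want next is an energy, and an energy needs a convention: the level is B3LYP-D3(BJ)/def2-SVP in the gas phase and the energies are given in electronic energy, unless something else is named; a barrier is counted from the minimum at the reactant end of the path. How high is the climb to this four-membered saddle point at the level where the geometries were optimised? The calculation finds a 59.5 kcal/mol barrier in electronic energy above the minimum at the reactant end of the path at B3LYP-D3(BJ)/def2-SVP in the gas phase. And where does the product end of the path lie? We get a reaction energy of 17.0 kcal/mol in electronic energy between the minima at the two ends of the path at B3LYP-D3(BJ)/def2-SVP in the gas phase.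

Now we ask what the other levels make of these same structures, beginning with the dispersion term left out. The single points yield a 60.4 kcal/mol barrier in electronic energy above the minimum at the reactant end of the path at B3LYP/def2-SVP//B3LYP-D3(BJ)/def2-SVP in the gas phase. As for the correction itself, at B3LYP-D3(BJ)/def2-SVP, in electronic energy, the D3(BJ) dispersion term moves the barrier, counted from the minimum at the reactant end of the path, by 0.9 kcal/mol, which counts as about the same. For the two ends of the path we then have a reaction energy of 16.5 kcal/mol in electronic energy between the minima at the two ends of the path at B3LYP/def2-SVP//B3LYP-D3(BJ)/def2-SVP in the gas phase.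

Then the third level on our board. Here the saddle point comes with a 67.5 kcal/mol barrier in electronic energy above the minimum at the reactant end of the path at M06-2X/def2-TZVP//B3LYP-D3(BJ)/def2-SVP in the gas phase. The minima give a reaction energy of 14.2 kcal/mol in electronic energy between the minima at the two ends of the path at M06-2X/def2-TZVP//B3LYP-D3(BJ)/def2-SVP in the gas phase. How does that barrier stand against the one we began with? In the calculation, going from B3LYP-D3(BJ)/def2-SVP to M06-2X/def2-TZVP//B3LYP-D3(BJ)/def2-SVP, in electronic energy in the gas phase, raises the barrier, counted from the minimum at the reactant end of the path, by 8.0 kcal/mol.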